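In the reaction `CC(=O)[C:1]#[N+:4][O-:3].CCN(C)[C:6]#[N:5]>>CCN(C)[c:6]1[o:3][n:4][c:1](C(C)=O)[n:5]1`, an acetyl group sits on C1 of the nitrile oxide, whose other neighbour is N4. N4 bears the formal positive charge and is bonded to O3, a terminal oxygen with the formal negative charge. In the nitrile, C6 carries an amine nitrogen with one ethyl and one methyl group, and its other neighbour is N5, a terminal nitrogen with no substituent. As drawn, from left to right, this step is a 1,3-dipolar cycloaddition of a nitrile oxide to a nitrile.

The nitrile oxide contributes the three-atom chain C1, N4, O3, and the nitrile contributes the two-atom unit C6, N5. Two bonds form, and each joins an end of the chain to an end of the unit. C1-N5 forms between the carbon of the nitrile oxide and the nitrogen of the nitrile. O3-C6 forms between the oxygen of the nitrile oxide and the carbon of the nitrile. At the saddle point the reacting atoms form a ring of five atoms. C1-N4 and N5-C6 are drawn as triple bonds in the reactants and as ring bonds in the product. N4-O3 is drawn as a single bond on both sides. No bond of the acetyl group, and no bond of the ethyl or methyl group, stands among those that change.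

The product is a neutral molecule with a new ring of five atoms, an oxadiazole, and the formal charges of the nitrile oxide have no counterpart in it. In this ring C1 bears the acetyl group and C6 bears the amine nitrogen, while O3 and N5 each link two ring atoms.

Both barriers count from the separated molecules, at B3LYP-D3(BJ)/def2-SVP, with geometries and harmonic frequencies of that level, as ideal gases at 298.15 K and 1 atm each; in this class two molecules meet at the saddle point. The Gibbs free energy of activation is the electronic barrier plus the changes in zero-point energy and thermal enthalpy, plus the entropy term, which is minus the temperature times the change in entropy. This reaction's barrier: 5.5 kcal/mol in electronic energy, 18.6 kcal/mol in free energy; the correction is +13.1 kcal/mol. By itself the entropy term is +12.7 kcal/mol: two molecules that moved freely are one unit at the saddle point, and that motion is now vibration. In the 56 reactions counted for this class the median correction is +12.7 kcal/mol, four in five from +11.7 kcal/mol to +13.6 kcal/mol; here it lies inside that range. What to try on a further reaction of the class: add 12.7 kcal/mol, allow a margin of 1.0 kcal/mol; at least four cases in five stayed inside that. Here: 18.2 kcal/mol by the sum, 18.6 kcal/mol by the calculation: 0.4 kcal/mol apart, inside the margin.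

How often such an estimate holds was counted on some computed cases of the class; for further cases it may hold less often.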